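Which bonds have to be made and broken in `O=[S@@:5](c1ccco1)[O:4][CH2:3][CH:6]=[CH2:9]>>O=[S@:5](c1ccco1)([CH2:9][CH:6]=[CH2:3])=[O:4]`, and what margin belongs on the barrier of a further step of its class?

The step drawn here, read from left to right, is a [2,3] rearrangement of an allyl sulfinate to an allyl sulfone.

C9-S5 has to be made and C3-O4 has to be broken. In the reactant, S5 carries three neighbours: an oxo oxygen, O4 and a furan ring, bound through the ring carbon next to the ring oxygen. The drawing gives S5 a defined configuration. O4 is the link to the allyl chain, which runs from the methylene carbon C3 through the methine carbon C6 to the terminal methylene carbon C9, with the double bond between C6 and C9. In the product, S5 carries four neighbours: the oxo oxygen, O4, the furan ring and C9. O4 has S5 as its only partner. C9-C6 drops to a single bond, C6-C3 rises to a double bond, and O4-S5 rises to a double bond. C3 ends as the terminal methylene carbon of the allyl chain, and C9 as the methylene carbon on sulfur. At the saddle point the reacting atoms S5, O4, C3, C6 and C9 form a ring of five atoms.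

The level is B3LYP-D3(BJ)/def2-SVP throughout, and the kind of energy is electronic; a barrier is counted from the reactant at its lowest located minimum; nothing was optimised in a solvent model: the gas-phase geometries are kept, and the energy in such a model is computed on them as they are. From the gas phase to a conductor-like polarizable continuum model of toluene this step's barrier goes from 38.1 kcal/mol to 36.3 kcal/mol; the shift with the change of medium is -1.8 kcal/mol. With 96 steps of this class counted, the shift of the barrier has -1.7 kcal/mol as its median and -2.4 kcal/mol to -1.4 kcal/mol as the span of eight in ten; this step is one of the counted; it lies within that span. For a further step that belongs to this class, take 1.7 kcal/mol off its barrier in the gas phase to estimate the one in the conductor-like model of toluene, plus or minus 0.7 kcal/mol, the span's greatest distance from the median; the margin is as wide as the shift scatters in the class and says nothing of a model's accuracy. On the present step 38.1 kcal/mol less 1.7 kcal/mol comes out at 36.4 kcal/mol, while the conductor-like model of toluene gives 36.3 kcal/mol; the two lie 0.1 kcal/mol apart, inside the margin; the barrier in the gas phase, left as it is, lies 1.8 kcal/mol from the value computed in the conductor-like model of toluene.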